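Question: which bonds change in the reaction `O=c1o[cH:6][cH:1][cH:8][c:3]1C(F)(F)F.CN(C)C(=O)[C:4]#[CH:2]>>CN(C)C(=O)[C:4]1=[CH:2][C@@:3]2(C(F)(F)F)C(=O)O[C@@H:6]1[CH:1]=[CH:8]2`, and what stands at the reacting atoms?

The step drawn here, read from left to right, is a Diels-Alder reaction of a 2-pyrone with an alkyne.

Two bonds have to be made, C3-C2 and C6-C4, and four others change their order between atoms that stay joined. C8-C1 rises to a double bond. C3-C8 drops to a single bond, and C1-C6 drops to a single bond. C2-C4, the triple bond of the alkyne, becomes a double bond.

The pyrone `O=c1o[cH:6][cH:1][cH:8][c:3]1C(F)(F)F` is a six-membered ring of five carbons and one oxygen. Its ring oxygen links the carbonyl carbon of the lactone to C6. The carbon chain C6, C1, C8, C3 then runs round the ring, and C3 is bonded to that same carbonyl carbon. C6, C1 and C8 each bear one hydrogen. C3 bears the trifluoromethyl group and has no hydrogen. The two reacting ring atoms, C3 and C6, are the ends of this four-carbon chain.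

The alkyne `[CH:2]#[C:4]C(=O)N(C)C` has a terminal carbon, C2, which bears one hydrogen. Its other carbon, C4, bears the dimethylamide group through the amide carbonyl carbon. C3 bonds to the hydrogen-bearing C2, and C6 bonds to the amide-bearing C4.

The product `CN(C)C(=O)[C:4]1=[CH:2][C@:3]2(C(F)(F)F)[CH:8]=[CH:1][C@H:6]1OC2=O` holds a new six-membered carbon ring, made of C3, C2, C4, C6, C1 and C8. The lactone unit of carbonyl carbon and oxygen remains as a bridge between C3 and C6. C3 is now a quaternary carbon, and C6 keeps its hydrogen and its oxygen.

In this class two molecules meet at the saddle point; level, geometries and harmonic frequencies: B3LYP-D3(BJ)/def2-SVP, gas phase; both barriers count from the separated molecules.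

The energy that vibrations keep at absolute zero, the zero-point energy, differs between starting point and saddle point: that difference is added.

13.6 kcal/mol in electronic energy, 14.2 kcal/mol with zero-point energy: a correction of +0.6 kcal/mol.

157 reactions of the class are counted: their median correction is +0.7 kcal/mol, and four of five run from +0.5 kcal/mol to +1.0 kcal/mol.

Among these reactions a correction of +0.7 kcal/mol brought the electronic barrier to the one with zero-point energy, within a margin of 0.3 kcal/mol, in at least four cases in five.

For this reaction the sum is 14.3 kcal/mol, the computed barrier 14.2 kcal/mol: a gap of 0.1 kcal/mol, inside the margin.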